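`c1ccncc1CNc1c(C(=O)OCC)c[n:5]c2c1ccc(Cl)c2Cl.[CH3:1][Br:2]`

Which number is the barrier of this step, when one saddle point can be quoted in several ways?

N5-C1 has to be made and C1-Br2 has to be broken in `c1ccncc1CNc1c(C(=O)OCC)c[n:5]c2c1ccc(Cl)c2Cl.[CH3:1][Br:2]>>O(CC)C(c1c(c2c([n+:5](c1)[CH3:1])c(c(Cl)cc2)Cl)NCc1cnccc1)=O.[Br-:2]`. In the substrate, N5 is a neutral ring nitrogen bonded to two ring carbons. In the product it bears a formal positive charge and carries C1 as a methyl group, and Br2 stands alone as bromide with a formal negative charge. The substrate holds a second ring nitrogen, in the pyridine ring of its side chain, which is unlabelled and unchanged as drawn.

In kind, the step is a substitution of halide by the ring nitrogen of a pyridine-type ring.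

Three questions are open. How high does the saddle point stand? Does the answer change with the kind of energy? Does it change with the zero of the count? Every figure below belongs to the same saddle point.

Behind the geometries and energies stands a neural network potential, OrbMol v2. Before any figure, fix the setting: gas-phase electronic energy, with barriers counted from the isolated molecules, except where stated. There this step has a barrier of 32.4 kcal/mol above the separated molecules, in electronic energy. A single initial conformer stands behind the barrier.

Now for the kind of energy. The treatment of low modes after Grimme gives each vibration an entropy between that of a harmonic oscillator and that of a free rotor, closer to the rotor the softer the vibration, while zero-point energy and enthalpy stay harmonic. The barrier from the isolated molecules climbs by 12.9 kcal/mol once free energy (298 K, 1 atm, Grimme's treatment of low modes) replaces electronic energy. The step now has a barrier of 45.3 kcal/mol above the separated molecules, in free energy.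

Then comes the zero. The two partners offer two places to count from, and the calculation treats both. The electronic barrier is 3.4 kcal/mol higher from the two partners' complex than from the separated molecules. Counted that way, the step has a barrier of 35.8 kcal/mol above the complex of both partners, in electronic energy. The last figure pairs that zero with free energy, and the step has a barrier of 38.5 kcal/mol above the complex of the two partners, in free energy. The potential was fitted to ωB97M-V/def2-TZVPD.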